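I start with the partners and the product: `[CH:7]#[N+:8][NH-:2]` and `C1COC([C:4]#[N:1])O1` go to `C1COC([c:4]2[nH:2][n:8][cH:7][n:1]2)O1`. The open chain has three heavy atoms. C7 carries one hydrogen and a triple bond to N8, N8 has the formal plus charge, and N2 carries one hydrogen and the formal minus charge. The other partner has a cyano group, C4 triple-bonded to N1. Right next to C4 sits a carbon of a five-membered dioxolane ring, and that carbon bears both ring oxygens and one hydrogen.

As drawn, from left to right, this step is a 1,3-dipolar cycloaddition of a nitrile imine to a nitrile.

Two bonds form, C7-N1 and N2-C4, with each end of the chain landing on one end of the cyano group, so a ring closes. The product ring has five atoms, C4, N2, N8, C7 and N1, with the dioxolane ring hanging on C4 and a hydrogen on N2.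

When somebody quotes me "the barrier" for a step like this, I want to know which number I am being handed. How high is the climb to the saddle point? How much does that figure move when the method changes and the structures stay put? And where does the step end up?

The ground rules come first: energies are given in electronic energy at ωB97M-V/def2-TZVP//B3LYP-D3(BJ)/def2-SVP in the gas phase, unless something else is named, and a barrier is counted from the separated molecules. On that footing the calculation arrives at a barrier in electronic energy above the separated molecules at ωB97M-V/def2-TZVP//B3LYP-D3(BJ)/def2-SVP in the gas phase that comes to 7.0 kcal/mol.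

Now the same saddle point, priced with several methods side by side. Keeping the structures of the saddle point and of the minima on both sides as B3LYP-D3(BJ)/def2-SVP gave them, the barrier in electronic energy above the separated molecules in the gas phase is 4.2 kcal/mol at B3LYP-D3(BJ)/def2-SVP, 8.2 kcal/mol at B3LYP/6-31G(d), 3.6 kcal/mol at B3LYP-D3(BJ)/6-31G(d), 3.5 kcal/mol at PBE0-D3(BJ)/def2-SVP and 7.0 kcal/mol at ωB97M-V/def2-TZVP.

Each of these can also be held against the method that supplied the structures. To begin with, set against B3LYP-D3(BJ)/def2-SVP, B3LYP/6-31G(d)//B3LYP-D3(BJ)/def2-SVP raises the barrier, counted from the separated molecules, by 4.0 kcal/mol, both in electronic energy in the gas phase. Next, set against B3LYP-D3(BJ)/def2-SVP, B3LYP-D3(BJ)/6-31G(d)//B3LYP-D3(BJ)/def2-SVP moves the barrier, counted from the separated molecules, by 0.6 kcal/mol, which counts as about the same, both in electronic energy in the gas phase. Finally, set against B3LYP-D3(BJ)/def2-SVP, PBE0-D3(BJ)/def2-SVP//B3LYP-D3(BJ)/def2-SVP moves the barrier, counted from the separated molecules, by 0.7 kcal/mol, which counts as about the same, both in electronic energy in the gas phase.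

That leaves the far side of the saddle point, where the new ring stands complete.

The step ends on a -83.0 kcal/mol reaction energy in electronic energy between the minima at the two ends of the path at ωB97M-V/def2-TZVP//B3LYP-D3(BJ)/def2-SVP in the gas phase.

The calculation also has a -79.2 kcal/mol reaction energy in electronic energy between the minima at the two ends of the path at B3LYP-D3(BJ)/def2-SVP in the gas phase.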